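Study notes, starting from the drawing: `[N-:5]=[N+:6]=[O:3].CS(=O)(=O)[C:9](C)=[CH2:2]>>CS(=O)(=O)[C@:9]1(C)[O:3][N:6]=[N:5][CH2:2]1`. C9 carries a methyl group and a methylsulfonyl group, and C2 is a plain methylene end with two hydrogens. The sulfur, its two oxygens and its own methyl group stand outside the bond changes as drawn. On the other partner, O3 and N5 are the two ends of the chain, with N6 between them. As drawn, N5 bears the negative formal charge and N6 the positive one, and the product has no formal charges at all. In the product O3 is bonded to C9 and N5 to C2, so the bonds O3-C9 and N5-C2 form and a five-membered ring closes. C9-C2 drops to a single bond. O3-N6 drops to a single bond as well. C9 ends up with four different neighbours: the methyl group, the methylsulfonyl group, O3 and C2.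

As drawn, from left to right, this step is a 1,3-dipolar cycloaddition of nitrous oxide to an alkene.

What I want to keep straight here is that the barrier of one saddle point can be quoted as several different numbers, all correct. How high is it? From which starting point is it counted? What happens to it when the level changes on the same structures? What happens when a continuum model replaces the vacuum? And where does the step lead?

Convention for these notes: unless the sentence names something else, read every energy as electronic energy at ωB97M-V/def2-TZVP on geometries from B3LYP-D3(BJ)/def2-SVP in the gas phase and every barrier as measured from the separated molecules.

For the height, the calculation has a barrier of 28.9 kcal/mol above the separated molecules, in electronic energy at ωB97M-V/def2-TZVP//B3LYP-D3(BJ)/def2-SVP in the gas phase.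

Now the starting point. The two partners also form a complex at the reactant end of the path, and that minimum is a zero of its own. This zero comes with a barrier of 31.6 kcal/mol above the complex of the two partners, in electronic energy at ωB97M-V/def2-TZVP//B3LYP-D3(BJ)/def2-SVP in the gas phase. Counted from the complex of the two partners the barrier in electronic energy at B3LYP-D3(BJ)/def2-SVP in the gas phase is 4.3 kcal/mol higher than counted from the separated molecules. One caution: in a basis of this size each partner borrows the other's basis functions once the two are close, which lowers the complex and the transition state by a few kcal/mol against the separated molecules (basis-set superposition).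

Now the level, with the geometries held fixed. Level after level on the same structures (the saddle point and the minima on both sides, from B3LYP-D3(BJ)/def2-SVP), the barrier in electronic energy above the separated molecules in the gas phase reads 22.7 kcal/mol at B3LYP-D3(BJ)/def2-SVP, 26.8 kcal/mol at B3LYP/6-31G(d), 26.0 kcal/mol at M06-2X/6-31G(d), 31.7 kcal/mol at M06-2X/def2-TZVP and 28.9 kcal/mol at ωB97M-V/def2-TZVP.

Each shift against the geometry's own level goes in the notes separately. With B3LYP-D3(BJ)/def2-SVP as the reference, B3LYP/6-31G(d)//B3LYP-D3(BJ)/def2-SVP gives a barrier, counted from the separated molecules, that is 4.1 kcal/mol higher, in electronic energy in the gas phase. Likewise, with B3LYP-D3(BJ)/def2-SVP as the reference, M06-2X/6-31G(d)//B3LYP-D3(BJ)/def2-SVP gives a barrier, counted from the separated molecules, that is 3.3 kcal/mol higher, in electronic energy in the gas phase. And with B3LYP-D3(BJ)/def2-SVP as the reference, M06-2X/def2-TZVP//B3LYP-D3(BJ)/def2-SVP gives a barrier, counted from the separated molecules, that is 9.0 kcal/mol higher, in electronic energy in the gas phase.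

Last, the continuum models, one at a time. Going from the gas phase to a conductor-like polarizable continuum model of acetonitrile at B3LYP-D3(BJ)/def2-SVP, in electronic energy, raises the barrier, counted from the separated molecules, by 1.6 kcal/mol. Next to that, going from the gas phase to the SMD (solvation model based on density) continuum model of acetonitrile at B3LYP-D3(BJ)/def2-SVP, in electronic energy, moves the barrier, counted from the separated molecules, by 0.4 kcal/mol: the two values count as about the same. Switching the solvent, going from the gas phase to a conductor-like polarizable continuum model of toluene at B3LYP-D3(BJ)/def2-SVP, in electronic energy, moves the barrier, counted from the separated molecules, by 0.9 kcal/mol: the two values count as about the same. And with the other model, going from the gas phase to the SMD (solvation model based on density) continuum model of toluene at B3LYP-D3(BJ)/def2-SVP, in electronic energy, moves the barrier, counted from the separated molecules, by 0.3 kcal/mol: the two values count as about the same.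

That leaves the end of the path, where the ring stands closed. The step has a -6.0 kcal/mol reaction energy between the minima at the two ends of the path, in electronic energy at B3LYP-D3(BJ)/def2-SVP in the gas phase. The path ends with a -10.1 kcal/mol reaction energy between the minima at the two ends of the path, in electronic energy at ωB97M-V/def2-TZVP//B3LYP-D3(BJ)/def2-SVP in the gas phase.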